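`C[C:2]([CH:6]=[CH2:4])=[CH2:1].COC(=O)[C:9](Cl)=[CH2:3]`

Which bonds change when these two molecules join, and what reaction energy does the calculation give for the step?

The ring of atoms in which the bonds change is C1, C2, C6, C4, C3, C9, six atoms in all, in this reaction: `C[C:2]([CH:6]=[CH2:4])=[CH2:1].COC(=O)[C:9](Cl)=[CH2:3]>>COC(=O)[C@@:9]1(Cl)[CH2:1][C:2](C)=[CH:6][CH2:4][CH2:3]1`. As drawn, from left to right, this step is a Diels-Alder reaction.

On the left stands isoprene, `[CH2:4]=[CH:6][C:2](=[CH2:1])C`, the diene: its four-carbon chain runs C1, C2, C6, C4, with double bonds at C2-C1 and C4-C6 and a methyl group on C2. Beside it stands the dienophile `[CH2:3]=[C:9](Cl)C(=O)OC`, the methyl ester of a chlorinated acrylic acid: its double bond C3-C9 has the methylene end C3, and C9 bears a chlorine atom and the methoxycarbonyl group. On the right stands a single molecule, the cyclohexene `COC(=O)[C@:9]1(Cl)[CH2:3][CH2:4][CH:6]=[C:2](C)[CH2:1]1`. Two bonds form: C4-C3 joins one end of the diene to the methylene end of the dienophile, and C1-C9 joins the other end to the carbon with the chlorine. C2-C1 drops to a single bond, C4-C6 drops to a single bond, and C3-C9 drops to a single bond. C6-C2 rises to a double bond. In the product, C1 alone separates the methyl-bearing C2 from C9. C9 is a stereocentre there, drawn as one enantiomer.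

Both reaction energies are differences between the separate, relaxed molecules of the two sides, product side less reactant side; in this class two molecules become one; everything here is at B3LYP-D3(BJ)/def2-SVP in the gas phase, the geometries and harmonic frequencies too; each species counts as an ideal gas at 1 atm, 298.15 K. This step's reaction energy is -50.1 kcal/mol in electronic energy and -31.1 kcal/mol in free energy: a correction of +19.0 kcal/mol. The entropy term alone comes to +15.1 kcal/mol: the product is one molecule where two moved and turned freely, and that motion is now vibration; beside the entropy term stands +3.9 kcal/mol of zero-point energy and thermal enthalpy. Across all classes, over 22,021 computed steps in which two molecules become one (none larger than 28 non-hydrogen atoms), the corrections centre on a median of +18.1 kcal/mol, with four in five between +16.1 kcal/mol and +19.7 kcal/mol; without a class to go by, the estimate is the electronic reaction energy plus 18.1 kcal/mol, give or take 2.0 kcal/mol. That count is mostly of cycloadditions, though, and a whole class of any kind can lie outside its margin, often at about 15 kcal/mol. Within the class, over 4,078 counted steps, the correction has its median at +18.9 kcal/mol; +17.3 kcal/mol to +19.7 kcal/mol holds four of five; this step lies inside that range. The finer rule puts the reaction energy in free energy of a further step of the class at its electronic reaction energy plus 18.9 kcal/mol, margin 1.6 kcal/mol, as far as that range reaches from the median; the margins told here describe the correction's spread, not the reaction energy's accuracy. On this step, by the count of molecules alone, -50.1 kcal/mol plus 18.1 kcal/mol gives -32.0 kcal/mol, 0.9 kcal/mol from the computed -31.1 kcal/mol: inside the count's margin of 2.0 kcal/mol. With the class known, -50.1 kcal/mol plus 18.9 kcal/mol comes to -31.2 kcal/mol, which leaves 0.1 kcal/mol to the computed -31.1 kcal/mol, inside the class's margin of 1.6 kcal/mol; the nearer estimate is the class's.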